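`C[Si](C)(C)[N:7]=[N+:1]=[N-:8].C=CC[CH:4]=[CH2:3]`

Student: What changes in the cycloaddition of trimethylsilyl azide when the allyl group on the alkene is swapped for a methylcarbamoyl group?

Tutor: Start with what stays the same. Both reactions use the same azide, `C[Si](C)(C)[N:7]=[N+:1]=[N-:8]`, and in both its two end nitrogens, N7 and N8, meet the two carbons of a double bond, C4 and C3. N7-C4 forms, N8-C3 forms, and a ring of five atoms closes, with the trimethylsilyl group still on N7. Here is the allyl member as drawn: `C[Si](C)(C)[N:7]=[N+:1]=[N-:8].C=CC[CH:4]=[CH2:3]>>C=CC[C@@H:4]1[N:7]([Si](C)(C)C)[N:1]=[N:8][CH2:3]1`. Here is the methylcarbamoyl member: `C[Si](C)(C)[N:7]=[N+:1]=[N-:8].CNC(=O)[CH:4]=[CH2:3]>>CNC(=O)[C@@H:4]1[N:7]([Si](C)(C)C)[N:1]=[N:8][CH2:3]1`.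

The one difference is the group on C4, and C4 is itself an atom that gains a bond. In the allyl member that group is a three-carbon chain ending in a double bond that stays untouched in the drawn reaction. In the methylcarbamoyl member a carbonyl carbon sits directly on C4, and its nitrogen carries a methyl group. That leaves three questions to ask. What happens to the barrier? How do the two new bonds stand at each transition state? Where does the step end?

Take the barrier to begin with, and note the convention: energies are given in electronic energy at ωB97M-V/def2-TZVP//B3LYP-D3(BJ)/def2-SVP in the gas phase and a barrier is counted from the separated molecules, unless something else is named. Setting the two reactions side by side, from the allyl member to the methylcarbamoyl member the barrier in electronic energy above the separated molecules at ωB97M-V/def2-TZVP//B3LYP-D3(BJ)/def2-SVP in the gas phase goes down by 3.7 kcal/mol, from 22.3 kcal/mol to 18.6 kcal/mol.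

Now for the transition states, where bond orders are Wiberg bond orders in the IAO basis, at B3LYP-D3(BJ)/def2-SVP. How far along the path do they lie? In the calculation, the transition state is early in both members. The group sits on C4, and the bond to ask about next is N7-C4. How do its distance and its progress compare between the two reactions, and what of the progress of the other new bond? The optimised structures answer this: the two members are about the same in the N7-C4 distance, the share of its change in bond order that N7-C4 has made and the share of its change in bond order that N8-C3 has made, all at the transition state.

Then comes the distance N8-C3, at the other carbon of the double bond. Here the computed structures give a difference: N8-C3 at the transition state of the methylcarbamoyl member, 2.06 Å, is shorter than that bond at the transition state of the allyl member, 2.10 Å. Now look inside each transition state at the two distances. Here N7-C4 at the transition state of the allyl member, 2.12 Å, and N8-C3, 2.10 Å, are about the same, and N8-C3 at the transition state of the methylcarbamoyl member, 2.06 Å, is shorter than N7-C4, 2.10 Å.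

Where does each step end? The five-membered ring is reached in both, and for the energy of that change the reaction energy in electronic energy between the separate, relaxed molecules of the two sides at ωB97M-V/def2-TZVP//B3LYP-D3(BJ)/def2-SVP in the gas phase for the allyl member, -25.7 kcal/mol, and that for the methylcarbamoyl member, -25.3 kcal/mol, are about the same.

One more comparison of the barriers comes from the method that supplied the geometries: the barrier in electronic energy above the separated molecules at B3LYP-D3(BJ)/def2-SVP in the gas phase for the allyl member, 16.3 kcal/mol, is higher than that for the methylcarbamoyl member, 11.7 kcal/mol.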